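Let me read the structures first. The reactant is `C/[CH:3]=[C:7](\O)C[N:9]=[C:8]=O`. C3 carries a methyl group and one hydrogen. It is double-bonded to C7. C7 bears a hydroxyl group and a methylene group. That methylene group is joined to N9, the nitrogen of an isocyanate. N9 is double-bonded to C8, and C8 carries the terminal oxygen.

Now the product, `C[C@H:3]1[C:8](=O)[N:9]2C[C@@:7]21O`. Two new bonds appear. C3-C8 forms. C7-N9 forms. The four reacting atoms C3, C8, N9 and C7 then make a four-membered ring with a carbonyl group at C8. The methylene group already links C7 and N9, so the new C7-N9 bond also closes a three-membered ring. The double bond C7-C3 drops to a single bond. The double bond N9-C8 drops to a single bond. The hydroxyl group stays on C7.

What would one expect from this alone? The forecaster reasoned that the hydroxyl group on C7 makes C3 the nucleophilic carbon. It reasoned that C8, set between oxygen and nitrogen, is the electrophilic one. C3 should therefore attack C8 at the start. The forecaster pictured C7 as left with cationic character supported by its oxygen, and it pictured N9 as taking up electron density. N9 would then close onto C7. The forecaster expected no intermediate for a tethered pair like this, but it expected a path in two stages under one transition state. The forecaster thought that two small rings and a cramped arrangement should cost energy, and it guessed a barrier on that ground. The forecaster assumed that the transition state belongs to the first bond with much distortion already paid, so it expected a central position.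

Now I walk the path. Two conventions before any number. For the energies, barriers are counted from the minimum at the reactant end of the path; unless something else is named they are given in electronic energy, in the gas phase, at B3LYP-D3(BJ)/def2-SVP. For the bonds, the bond orders are of Wiberg's kind, in the IAO basis.

I begin near the reactant end and look at the two carbon atoms that are to join. The calculation gives that at 25% of the stretch of the path in which the bonds change the electronic energy at B3LYP-D3(BJ)/def2-SVP in the gas phase is 38.6 kcal/mol above the minimum at the reactant end of the path, with C3-C8 at 1.85 Å (bond order 0.45), C7-N9 at 2.26 Å (0.05).

Next question: how high is the top? The calculation gives a barrier in electronic energy above the minimum at the reactant end of the path at B3LYP-D3(BJ)/def2-SVP in the gas phase that comes to 41.8 kcal/mol. Beside it stands a barrier in electronic energy above the minimum at the reactant end of the path at ωB97M-V/def2-TZVP//B3LYP-D3(BJ)/def2-SVP in the gas phase that comes to 40.0 kcal/mol. On the height: the blind forecast of 30.0 kcal/mol for the barrier in electronic energy above the minimum at the reactant end of the path at B3LYP-D3(BJ)/def2-SVP in the gas phase came out 11.8 kcal/mol too low.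

Where does that top lie? The calculation finds that the transition state lies at 43% of the stretch of the path in which the bonds change. On the position: the blind forecast that the transition state would be central holds: judged by how far the bond changes have come, the transition state is central.

Now I go past the top and watch the nitrogen and C7. The calculation gives that at 74% of the stretch of the path in which the bonds change the electronic energy at B3LYP-D3(BJ)/def2-SVP in the gas phase is 40.4 kcal/mol above the minimum at the reactant end of the path, with C3-C8 at 1.55 Å (bond order 0.89), C7-N9 at 1.88 Å (0.53).

Do the two bonds change one after the other? For each bond I ask where its midpoint falls. C3-C8 reaches half of its change at 26% of the stretch of the path in which the bonds change. C7-N9 reaches half of its change at 64% of that stretch. On the sequence: the blind forecast that C3-C8 would change before C7-N9 along the path holds: along the path C3-C8 changes before C7-N9.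

What remains is the shape of the path as a whole. On that: the forecast that the path would run in two stages does not hold: the path runs in one stage.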